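`[Rh+2:5]<-1<-2<-3<-4(<-[n:2]5c(-c6[cH:3]cccc6O)cc(cc5CNc5c(cc(cc5)F)C)C(=O)O)([O:6]C(=[O:4])C(C)(C)C)<-[cH]5[cH]1[cH]2[cH]3[cH-]45`

You asked which bonds change in this step, and the answer begins with what stays put: from one side to the other, N2 of the pyridine ring and O6 stay on Rh5, the ring of five carbons stays on the metal as well, and the whole outer framework of the ligand comes through untouched. Here is the step: `[Rh+2:5]<-1<-2<-3<-4(<-[n:2]5c(-c6[cH:3]cccc6O)cc(cc5CNc5c(cc(cc5)F)C)C(=O)O)([O:6]C(=[O:4])C(C)(C)C)<-[cH]5[cH]1[cH]2[cH]3[cH-]45>>[Rh+2:5]<-1<-2<-3<-4<-5([c:3]6cccc(c6-c6[n:2]5c(CNc5ccc(F)cc5C)cc(C(O)=O)c6)O)(<-[cH]5[cH]4[cH]3[cH-]1[cH]52)<-[O:6]=C(C(C)(C)C)[OH:4]`. The source of both geometries and energies is a neural network potential, OrbMol v2. An arrow in the drawing marks a ligand atom that lends electrons to the metal, and neighbouring carbons with arrows are held side-on as one unit. In the starting complex Rh5 carries cyclopentadienyl and pivalate. Now read the large ligand outward from N2. One neighbour of N2 carries a phenyl ring with a hydroxyl group, and C3 is the ring carbon on the other side of the link between the two rings. The other neighbour of N2 carries a methylene group, joined through an amine nitrogen to a phenyl ring with fluorine and methyl groups. Opposite N2 sits a carboxylic acid group, a bystander here.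

The step is a carbon-hydrogen cleavage at rhodium in which a bound carboxylate takes the hydrogen. In the drawing Rh5-C3 and H3-O4 form while C3-H3 breaks. Count the atoms in the new ring: Rh5, N2, one pyridine carbon, one phenyl carbon and C3 make a five-membered ring. On the other side, O4 ends up as a hydroxyl group in a pivalic acid that stays on Rh5 through O6.

The drawing leaves several things open. Where is C3 before the step begins? At the start C3 touches Rh5, although the drawing gives no bond. How do the reacting atoms move across the three points? In the first minimum Rh5-C3 is 2.53 Å, at the saddle point 2.19 Å, in the second minimum 2.01 Å. In the first minimum C3-H3 is 1.08 Å, at the saddle point 1.28 Å. H3-O4 is 1.40 Å at the saddle and 0.98 Å in the second minimum. What path does H3 take between its two partners? At the saddle point the angle C3-H3-O4 comes to 164°. How is the metal arranged around C3 at that point? The angle O6-Rh5-C3 measures 101° in the transition structure. At the transition state the angle N2-Rh5-C3 is 79°, in the second minimum 79°. What do the bonds that stay in place do meanwhile? In the first minimum Rh5-N2 is 2.11 Å, at the transition state 2.10 Å, in the second minimum 2.09 Å. In the first minimum Rh5-O6 is 2.05 Å, at the saddle point 2.09 Å, in the second minimum 2.15 Å. What charge does the system carry? The complex is a cation with one charge, treated without a counterion.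

Last, what does the step cost? OrbMol v2 was fitted to ωB97M-V/def2-TZVPD, and a small network taught at this level on like steps corrected the electronic energies. Zero-point energy is left out of the electronic energies, while a hydrogen moves in this step. Energies are gas-phase electronic energy, measured from the starting minimum. The step has an activation barrier of 10.4 kcal/mol. A single starting conformer underlies the barrier. Counted from the start, the final form is 11.1 kcal/mol lower. The second minimum faces a return barrier of 21.5 kcal/mol. The start is the form with one carboxylate arm free, and the cost of getting there from the chelate is not counted.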